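The bonds to make and break, by atom label, are the ones to read off `C1N[C@@:3]1([CH:9]=[O:6])[CH2:4][OH:1]>>C1N/[C:3]1=[CH:9]\[OH:6].[O:1]=[CH2:4]`. What changes in this step is this: a hydrogen-oxygen bond forms, a carbon-carbon bond breaks, a hydrogen-oxygen bond breaks, a carbon-carbon single bond becomes a double bond, a carbon-oxygen single bond becomes a double bond and a carbon-oxygen double bond becomes a single bond; the class of this step holds steps that start from one molecule, taken from two public data sets and computed anew, that share one pattern of such changes with it. Of a structure only the changing bonds, and which of them have an atom in common, decide on membership; 10 non-hydrogen atoms is the largest member's size.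

The reactant `[O:6]=[CH:9][C@:3]1([CH2:4][OH:1])CN1` is an aziridine, a three-membered ring of one nitrogen and two carbons. The nitrogen bears one hydrogen and the ring's second carbon is a plain methylene. The other ring carbon, C3, is quaternary and a stereocentre as drawn. It carries two arms: an aldehyde group, where C9 bears one hydrogen and is doubly bonded to O6, and a hydroxymethyl group, where C4 bears two hydrogens and the hydroxyl oxygen O1, with H1 on O1. No formal charges are drawn. H1 changes owner: O1-H1 breaks and O6-H1 forms. C4-C3 breaks, the one bond between heavy atoms that is lost outright. O1-C4 rises to a double bond, C3-C9 rises to a double bond, and C9-O6 drops to a single bond. At the saddle point the reacting atoms O1, H1, O6, C9, C3 and C4 form a ring of six atoms. The products are formaldehyde, `C=O`, and the enol `[OH:6]/[CH:9]=[C:3]1/CN1`, an aziridine with an exocyclic double bond at C3 and a hydroxyl group on C9.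

Counted from the minimum at the reactant end of the path: electronic energies, gas phase, geometries from B3LYP-D3(BJ)/def2-SVP throughout. Between B3LYP-D3(BJ)/def2-SVP and ωB97M-V/def2-TZVP this step's barrier moves by +5.9 kcal/mol: from 47.5 kcal/mol to 53.4 kcal/mol. Of its class 36 steps are computed alike: for them that move has a median of +6.0 kcal/mol, and eight of ten lie between +4.0 kcal/mol and +7.6 kcal/mol: this step lies inside that span. With the median of the class added, the barrier at B3LYP-D3(BJ)/def2-SVP met the one at ωB97M-V/def2-TZVP within 2.0 kcal/mol in eight of ten or more of the counted steps; the same sum and allowance serve for a next step computed alike. With nothing added this step's barrier at B3LYP-D3(BJ)/def2-SVP lies 5.9 kcal/mol from the one at ωB97M-V/def2-TZVP; the class's median brings it to 53.5 kcal/mol, which is 0.1 kcal/mol off: within the allowance. The 36 steps counted include this step.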